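One drawing, and nothing computed yet: `CCOC(=O)[C:7]1=[C:9](C)[N:2](C)[C:10](=[O:4])[C:8]1=[O:1]>>CCOC(=O)[C:7](/[C:9](C)=[N:2]/C)=[C:8]=[O:1].[C-:10]#[O+:4]`. The forecaster thought first that the ring carbonyl carbon C10 would leave as free carbon monoxide. As drawn, from left to right, this step is a loss of carbon monoxide from a pyrrole-2,3-dione to an imidoylketene.

As a synthetic chemist I read the drawing the plain way and follow the atoms. The reactant is a five-membered ring of one nitrogen and four carbons. N2 carries a methyl group and is bonded to C9 and C10. C9 carries a methyl group of its own and is double-bonded to C7, which carries the ethyl ester. C7 is bonded to C8, a carbonyl carbon with O1. C8 is bonded to C10, a carbonyl carbon with O4, and that closes the ring. On the right of the arrow the ring is gone. N2-C10 and C10-C8 break, and C10 goes off with O4 as carbon monoxide. The four remaining ring atoms make an open chain. N2-C9 rises to a double bond, C7-C9 drops to a single bond, and C8-C7 rises to a double bond, while C10-O4 rises to a triple bond. C8 is then the middle carbon of a ketene. The ethyl ester and the two methyl groups stay on their atoms from one side of the arrow to the other. Every atom of the reactant is found on the right, split over two molecules.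

The forecaster reasoned that the two breaking bonds differ. It thought C10-C8 would be a weak link between two carbonyl carbons. It expected N2-C10 to be an amide bond steadied by donation from nitrogen. The forecaster pictured a transition state with C10-C8 stretched further than N2-C10. It pictured the carbon monoxide swinging away from C8 while nitrogen would still hold it. The forecaster reasoned that opening the ring would give up its conjugation, and it concluded that the step would cost energy. It inferred that the transition state should sit late on the path. The forecaster thought the ester group on C7 should lower the cost somewhat. The forecaster judged that the step should still need strong heating, and it inferred a figure for the barrier from that.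

Now I turn to the calculation. I want three things from it: how long the two breaking bonds get, what the bonding looks like, and what the step costs. The path runs in one stage, and the transition state on it carries a single imaginary frequency of 227i cm-1.

Start with the ring bond to nitrogen. The path opens with N2-C10 at 1.40 Å at the reactant end of the path and comes to N2-C10 at 2.09 Å at the transition state. The forecast of 1.75 Å for N2-C10 was 0.34 Å too short. Next is the carbon-carbon ring bond. This one begins with C10-C8 at 1.56 Å at the reactant end of the path and arrives at C10-C8 at 2.34 Å at the transition state. The forecast of 2.05 Å for C10-C8 was 0.29 Å too short. The motion across the top of the path comes next. N2-C10 makes up 41% of the stretching of the two breaking bonds in the imaginary mode, and C10-C8 makes up 59% of the stretching of the two breaking bonds in the imaginary mode.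

To read the bonding, one note on terms: the charges are IAO charges and the bond orders are of Wiberg's kind, in the IAO basis, at B3LYP-D3(BJ)/def2-SVP. What about the chain that stays? Its skeleton shows an N2-C9 bond order of 1.72 at the transition state, a C8-C7 bond order of 1.42 and a C7-C9 bond order of 1.09. The two carbonyl groups show a C10-O4 bond order of 2.32 and a C8-O1 bond order of 2.07.

Charges are worth a look on the three ring atoms at the broken bonds. The nitrogen shows N2 with a charge of -0.15 e at the reactant end of the path and N2 with a charge of -0.23 e at the transition state. The departing carbon shows C10 with a charge of 0.38 e at the reactant end of the path and C10 with a charge of 0.16 e at the transition state. The ketene carbon shows C8 with a charge of 0.31 e at the reactant end of the path and C8 with a charge of 0.48 e at the transition state.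

How far have the two breaking bonds come? They stand with an N2-C10 bond order of 0.32 and a C10-C8 bond order of 0.20. The bond order of C10-C8 at the transition state, 0.20, is smaller than that of N2-C10, 0.32. N2-C10 stands at 72% of its change in bond order at the transition state, and C10-C8 stands at 77% of its change in bond order. On average the two breaking bonds stand at 75% of their change in bond order. The blind forecast that the transition state would be late holds: this is a late transition state.

That leaves the cost of the step. Energies are given in electronic energy at ωB97M-V/def2-TZVP//B3LYP-D3(BJ)/def2-SVP in the gas phase, unless something else is named, and a barrier is counted from the minimum at the reactant end of the path. For the whole step the calculation gives a 29.1 kcal/mol reaction energy in electronic energy between the minima at the two ends of the path at ωB97M-V/def2-TZVP//B3LYP-D3(BJ)/def2-SVP in the gas phase. The climb to the transition state comes out as a 45.1 kcal/mol barrier in electronic energy above the minimum at the reactant end of the path at ωB97M-V/def2-TZVP//B3LYP-D3(BJ)/def2-SVP in the gas phase. The blind forecast of 40.0 kcal/mol for the barrier in electronic energy above the minimum at the reactant end of the path at ωB97M-V/def2-TZVP//B3LYP-D3(BJ)/def2-SVP in the gas phase was 5.1 kcal/mol too low.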